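Which bonds change when this molecule splits in two, and how high is the barrier of that step?

Look at the groups in the reaction as drawn, `[H]/N=C/[C:7](=[CH2:3])[CH2:2][C:9](C)(O)[NH2:5]>>[H]/[N:5]=[C:9](/C)O.[H]/N=C/[C:7]([CH3:3])=[CH2:2]`: C9 carries a methyl group, a hydroxyl group, the amino nitrogen N5 and the methylene carbon C2.

A carbon-hydrogen bond forms, a carbon-carbon bond breaks, a hydrogen-nitrogen bond breaks, a carbon-carbon single bond becomes a double bond, a carbon-nitrogen single bond becomes a double bond and a carbon-carbon double bond becomes a single bond: this step and the other members of its class, steps that start from one molecule, taken from two public data sets and computed anew, share this pattern of bonds. Of a structure only the changing bonds, and which of them have an atom in common, decide on membership; 10 non-hydrogen atoms is the largest member's size.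

The reactant is one open-chain molecule with an imine group on C7, and C7 also holds the methylene end C3 by a double bond and is joined to C2. One of the two hydrogens on N5 is named H5. Between N5 and C3 lie three atoms: C9, C2 and C7. Two bonds break in this step, N5-H5 and C9-C2, and one forms, C3-H5. In the same step C9-N5 rises to a double bond, C2-C7 rises to a double bond and C7-C3 drops to a single bond. At the saddle point the reacting atoms N5, H5, C3, C7, C2 and C9 form a ring of six atoms. The two products are `[H]/[N:5]=[C:9](/C)O`, where N5 now bears one hydrogen on its new double bond to C9, and `[H]/N=C/[C:7](=[CH2:2])[CH3:3]`, where C3 is a methyl group and C2 a methylene end.

The two barriers told here count from the minimum at the reactant end of the path; in this class one molecule passes through the saddle point; all at B3LYP-D3(BJ)/def2-SVP, geometries and harmonic frequencies too, as an ideal gas at 298.15 K and 1 atm. A Gibbs free energy of activation adds to the electronic barrier the changes in zero-point energy, thermal enthalpy and, times minus the temperature, entropy. A correction of -3.9 kcal/mol leads from this step's barrier of 38.8 kcal/mol in electronic energy to 34.9 kcal/mol in free energy. In the 44 steps counted for this class the median correction is -4.2 kcal/mol, four in five from -5.0 kcal/mol to -2.7 kcal/mol; this step's correction lies inside that range. On a further step of the class take 4.2 kcal/mol off the electronic barrier and keep a margin of 1.5 kcal/mol: that held in at least four of five counted steps. Checked on this step itself: 34.6 kcal/mol from the rule, 34.9 kcal/mol from the calculation, a distance of 0.3 kcal/mol, inside the margin. B3LYP-D3(BJ)/def2-SVP puts this step's electronic barrier too low: on the same geometries ωB97M-V/def2-TZVP gives 48.1 kcal/mol.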